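Start with what stays the same: every bond, every ring and every group is in place on both sides of this step, and the two forms are drawn alike. Here is the molecule: `CCC(c1c2n([n:8][c:4](-[c:6]3[cH:3]nc(c[c:1]3[CH3:2])N(C)C)[c:9]([CH3:7])c2)c(C)c1)CC`. Read the moving part off the drawing. C6-C4 joins the pyridine ring, through C6, to the fused bicycle with its two adjacent nitrogen atoms, through C4. What kind of step is this? The step is a turn about the bond that joins two aromatic rings, through the flat form. Now look at the atoms flanking that bond. Around C6-C4, C1 bears a methyl group, C3 bears a hydrogen, C9 bears a methyl group and N8 is bare. Further out, a dimethylamino group sits on the pyridine ring, and a branched pentyl group and a methyl group sit on the far ring of the bicycle. Where do the numbers in this account come from? The neural network potential OrbMol v2 provided the coordinates and energies.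

The forecaster began from the crowding around the moving bond: the methyl on C1 and the methyl on C9 could not sit comfortably near one another, and conjugation was too weak to hold the rings flat. It pictured the rings well twisted at the start, yet short of perpendicular, as the bare N8 gave some relief, and it judged that the amino group added too little conjugation to alter this. It took the passage in question as the easier one, as it avoided any meeting of methyl with methyl. The methyl on C1 pressed against the lone pair on N8, a soft contact that might even gain a weak attraction from the methyl hydrogens, while H3 pressed against the methyl on C9, the harder of the two. Widened angles at C4 and C6, bent methyls and a stretched central bond were to absorb part of that strain, and regained conjugation was to offset a little more. The pentyl branch and the far ring methyl counted as spectators, and the forecaster settled on a modest barrier.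

Now for the calculation. The potential stands in for ωB97M-V in def2-TZVPD. How far do the rings turn? The angle between the two ring planes moves from about 65° through 0° at the saddle point to about 65°. On the twist at the start the forecaster gave 68°, which is about 3° too wide. Who faces whom on the way through? At the saddle point C1 faces N8 and C3 faces C9. At the transition state the torsion C1-C6-C4-C9 comes to 180°. Was there another way through? A second flat form, C1 beside C9, was left out. Look next at the contacts. At the transition state, where C1 meets N8, H2···N8 is down to 2.47 Å. Where C3 passes C9, H3···H7 closes to 1.94 Å in the transition structure. Then check the frame around them. C6-C4 passes from 1.49 Å through 1.50 Å at the saddle to 1.49 Å. The angle C1-C6-C4 is 122° at the start, 124° in the transition state and 122° at the end.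

Turn now to the energy. Counting starts at the starting form, in gas-phase electronic energy, unless said otherwise. You pay a barrier of 8.9 kcal/mol in electronic energy on this step. The path started from a single initial conformer. How did the blind estimate fare? On the barrier in electronic energy the forecaster said 7.0 kcal/mol, which is 1.9 kcal/mol too low. The same passage costs a barrier of 11.3 kcal/mol in free energy at 298 K, Grimme's treatment of low modes. And where does the step finish? The end lies at 0.0 kcal/mol in electronic energy against the start, which counts as level. The free energy of the step at 298 K comes to 0.0 kcal/mol.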